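I start with the drawing: `C[C:3]1=[CH:2][CH2:5][S:9](=O)(=O)[CH2:10][CH:4]=[C:6]1c1ccccc1Cl>>C/[C:3]([CH:2]=[CH2:5])=[C:6](\c1ccccc1Cl)[CH:4]=[CH2:10].O=[S:9]=O`. S9 carries two oxygens and sits in a seven-membered ring between two methylene carbons, C5 and C10. C5 is bonded to C2, which carries one hydrogen, and C3 next to it carries the methyl group. On the other side, C10 is bonded to C4, which also carries one hydrogen, and C6 next to it carries the chlorinated aryl ring. C3 and C6 are joined to each other, and that closes the ring.

Now the bonds. C5-S9 breaks and C10-S9 breaks. C5-C2 rises to a double bond, C3-C6 rises to a double bond, and C4-C10 rises to a double bond. C2-C3 drops to a single bond, and C6-C4 drops to a single bond. The sulfur departs with its two oxygens as `O=S=O`, and the carbons remain as `C=C/C(C)=C(\C=C)c1ccccc1Cl`.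

As drawn, from left to right, this step is a cheletropic loss of sulfur dioxide from a 2,7-dihydrothiepine 1,1-dioxide to a hexa-1,3,5-triene whose middle double bond is cis along the chain.

In the triene that forms, the chain runs cis through the middle double bond, so the two other groups on that bond, one of them a methyl group, stand cis to each other; whether the bond is labelled E or Z depends only on the priority ranks of its groups.

I fix the geometries now. The saddle point and the minima on both sides were optimised at B3LYP-D3(BJ)/def2-SVP, and every other level here is a single point on them. How high does the saddle point stand? How far does that number differ from one level to the next? What does the reaction energy come to at each?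

One convention comes before any energy: what follows is electronic energy at B3LYP-D3(BJ)/def2-SVP in the gas phase wherever nothing else is named, with each barrier counted from the reactant at its lowest located minimum. My starting number is a barrier in electronic energy above the reactant at its lowest located minimum at B3LYP-D3(BJ)/def2-SVP in the gas phase that comes to 22.6 kcal/mol. Beside it I write a reaction energy in electronic energy between the separate, relaxed molecules of the two sides at B3LYP-D3(BJ)/def2-SVP in the gas phase that comes to 15.8 kcal/mol.

I keep the basis set and take B3LYP/def2-SVP. The saddle point stands at a barrier in electronic energy above the reactant at its lowest located minimum at B3LYP/def2-SVP//B3LYP-D3(BJ)/def2-SVP in the gas phase that comes to 21.1 kcal/mol. For the two sides I note a reaction energy in electronic energy between the separate, relaxed molecules of the two sides at B3LYP/def2-SVP//B3LYP-D3(BJ)/def2-SVP in the gas phase that comes to 7.1 kcal/mol. Going from B3LYP-D3(BJ)/def2-SVP to B3LYP/def2-SVP//B3LYP-D3(BJ)/def2-SVP, in electronic energy in the gas phase, lowers the barrier, counted from the reactant at its lowest located minimum, by 1.5 kcal/mol.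

Now I turn to PBE0-D3(BJ)/def2-SVP. Here I find a barrier in electronic energy above the reactant at its lowest located minimum at PBE0-D3(BJ)/def2-SVP//B3LYP-D3(BJ)/def2-SVP in the gas phase that comes to 31.4 kcal/mol. The two sides come with a reaction energy in electronic energy between the separate, relaxed molecules of the two sides at PBE0-D3(BJ)/def2-SVP//B3LYP-D3(BJ)/def2-SVP in the gas phase that comes to 26.7 kcal/mol. Going from B3LYP-D3(BJ)/def2-SVP to PBE0-D3(BJ)/def2-SVP//B3LYP-D3(BJ)/def2-SVP, in electronic energy in the gas phase, raises the barrier, counted from the reactant at its lowest located minimum, by 8.8 kcal/mol.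

I change the basis set and take PBE0-D3(BJ)/def2-TZVP. The saddle point comes with a barrier in electronic energy above the reactant at its lowest located minimum at PBE0-D3(BJ)/def2-TZVP//B3LYP-D3(BJ)/def2-SVP in the gas phase that comes to 36.6 kcal/mol. I set down a reaction energy in electronic energy between the separate, relaxed molecules of the two sides at PBE0-D3(BJ)/def2-TZVP//B3LYP-D3(BJ)/def2-SVP in the gas phase that comes to 30.3 kcal/mol. Going from B3LYP-D3(BJ)/def2-SVP to PBE0-D3(BJ)/def2-TZVP//B3LYP-D3(BJ)/def2-SVP, in electronic energy in the gas phase, raises the barrier, counted from the reactant at its lowest located minimum, by 14.0 kcal/mol.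

Two levels remain, and M06-2X/6-31G(d) is the next. I read a barrier in electronic energy above the reactant at its lowest located minimum at M06-2X/6-31G(d)//B3LYP-D3(BJ)/def2-SVP in the gas phase that comes to 34.8 kcal/mol. Beside it stands a reaction energy in electronic energy between the separate, relaxed molecules of the two sides at M06-2X/6-31G(d)//B3LYP-D3(BJ)/def2-SVP in the gas phase that comes to 23.2 kcal/mol. Going from B3LYP-D3(BJ)/def2-SVP to M06-2X/6-31G(d)//B3LYP-D3(BJ)/def2-SVP, in electronic energy in the gas phase, raises the barrier, counted from the reactant at its lowest located minimum, by 12.2 kcal/mol.

One level remains, and I write down a barrier in electronic energy above the reactant at its lowest located minimum at M06-2X/def2-TZVP//B3LYP-D3(BJ)/def2-SVP in the gas phase that comes to 36.7 kcal/mol. With it goes a reaction energy in electronic energy between the separate, relaxed molecules of the two sides at M06-2X/def2-TZVP//B3LYP-D3(BJ)/def2-SVP in the gas phase that comes to 23.2 kcal/mol. Going from B3LYP-D3(BJ)/def2-SVP to M06-2X/def2-TZVP//B3LYP-D3(BJ)/def2-SVP, in electronic energy in the gas phase, raises the barrier, counted from the reactant at its lowest located minimum, by 14.1 kcal/mol.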